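Let us start with what we have drawn on the board. The dipole is `C/[CH:9]=[N+:8](/C)[O-:2]`: C9 carries a methyl group, N8 carries a second methyl group and the formal positive charge, and O2 sits on N8 with the formal negative charge. The alkene is `C/[CH:3]=[CH:7]/C1OCCO1`: C3 carries a methyl group, and C7 carries a five-membered ring with two oxygens in it.

Two bonds form in this step, and there are two ways to pair the ends. One way is `C/[CH:9]=[N+:8](/C)[O-:2].C/[CH:3]=[CH:7]/C1OCCO1>>C[C@@H:9]1[N:8](C)[O:2][C@H:7](C2OCCO2)[C@H:3]1C`, where C9-C3 and O2-C7 form. The other is `C/[CH:9]=[N+:8](/C)[O-:2].C/[CH:3]=[CH:7]/C1OCCO1>>C[C@H:9]1[N:8](C)[O:2][C@@H:3](C)[C@@H:7]1C1OCCO1`, where C9-C7 and O2-C3 form. Either way a ring of five atoms closes through N8. Where C9 meets C3 we speak of the methyl-bearing carbon at carbon. Where O2 meets C3 we speak of the methyl-bearing carbon at oxygen. Each pairing comes as endo and as exo, with the methyl group as the reference, and that makes four paths from the same two molecules.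

What would one say from the drawing alone? The forecaster reasoned that O2 would be the small and open end of the dipole. It reasoned that the large dioxolane group should settle next to oxygen. The forecaster argued that the acetal group would polarise the alkene and draw C9 toward C3, but this is probably mistaken: the acetal's inductive pull should make C3 the more electrophilic alkene carbon and draw the nucleophilic O2 there instead. The forecaster thought that both paths joining C9 to C3 should lie below both paths joining C9 to C7. The forecaster reasoned that an endo approach would push the alkene substituent toward the methyl groups of the dipole. It thought that the dipole would offer nothing in return. The forecaster expected that exo should lie below endo in each pair. The forecaster judged that the exo path with the methyl-bearing carbon at carbon would come lowest, its endo partner next, then the exo and finally the endo path with the methyl-bearing carbon at oxygen.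

The level is ωB97M-V/def2-TZVP//B3LYP-D3(BJ)/def2-SVP in the gas phase, the energies are given in electronic energy and a barrier is counted from the separated molecules, unless something else is named. On the ordering of the four paths: the blind forecast that the barriers would rise in the order the exo methyl-bearing carbon at carbon path, the endo methyl-bearing carbon at carbon path, the exo methyl-bearing carbon at oxygen path and the endo methyl-bearing carbon at oxygen path does not hold: in rising order of the barrier in electronic energy above the separated molecules at ωB97M-V/def2-TZVP//B3LYP-D3(BJ)/def2-SVP in the gas phase: the exo methyl-bearing carbon at oxygen path, 11.8 kcal/mol; the endo methyl-bearing carbon at oxygen path, 15.2 kcal/mol, and the endo methyl-bearing carbon at carbon path, 15.5 kcal/mol, about the same; the exo methyl-bearing carbon at carbon path, 17.1 kcal/mol.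

Now we look at the saddle points themselves. By bond order is meant the Wiberg bond order in the IAO basis, by charge the IAO charge, at B3LYP-D3(BJ)/def2-SVP. We begin with C9 meeting C3. The endo structure shows C9-C3 at 2.15 Å and O2-C7 at 2.11 Å at the transition state of the endo methyl-bearing carbon at carbon path. Its exo counterpart shows C9-C3 at 2.17 Å and O2-C7 at 2.10 Å at the transition state of the exo methyl-bearing carbon at carbon path. We turn to C9 meeting C7. Here the exo structure shows C9-C7 at 2.18 Å and O2-C3 at 2.10 Å at the transition state of the exo methyl-bearing carbon at oxygen path, and the endo structure shows C9-C7 at 2.23 Å and O2-C3 at 2.10 Å at the transition state of the endo methyl-bearing carbon at oxygen path. At the transition state of the exo methyl-bearing carbon at oxygen path, C9-C7 and O2-C3 are about equally far along, and C9-C7 and O2-C3 are about equally far along at the transition state of the endo methyl-bearing carbon at oxygen path. The transition state is early in all four paths.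

The alkene carbons carry charges as well. At the exo saddle point that joins C9 to C7, the calculation finds a charge of -0.21 e on C7 at the transition state of the exo methyl-bearing carbon at oxygen path and a charge of -0.05 e on C3. The exo saddle point that joins C9 to C3 shows a charge of -0.18 e on C3 at the transition state of the exo methyl-bearing carbon at carbon path and a charge of -0.11 e on C7.

Let us set the paths against each other. Within the pairing of C9 with C7, the exo methyl-bearing carbon at oxygen path is favoured over the endo methyl-bearing carbon at oxygen path, of the paths computed. In the calculation, the barrier in electronic energy above the separated molecules at ωB97M-V/def2-TZVP//B3LYP-D3(BJ)/def2-SVP in the gas phase of the exo methyl-bearing carbon at oxygen path lies 3.4 kcal/mol below that of the endo methyl-bearing carbon at oxygen path. Against the endo path that joins C9 to C3, the barrier in electronic energy above the separated molecules at ωB97M-V/def2-TZVP//B3LYP-D3(BJ)/def2-SVP in the gas phase of the exo methyl-bearing carbon at oxygen path lies 3.7 kcal/mol below that of the endo methyl-bearing carbon at carbon path. Against the exo path with that same pairing, the barrier in electronic energy above the separated molecules at ωB97M-V/def2-TZVP//B3LYP-D3(BJ)/def2-SVP in the gas phase of the exo methyl-bearing carbon at oxygen path lies 5.3 kcal/mol below that of the exo methyl-bearing carbon at carbon path. We can also look at the geometry's own level. Next comes a barrier of 6.6 kcal/mol in electronic energy above the separated molecules at B3LYP-D3(BJ)/def2-SVP in the gas phase on the exo methyl-bearing carbon at oxygen path. Beside it stands a barrier of 9.4 kcal/mol in electronic energy above the separated molecules at B3LYP-D3(BJ)/def2-SVP in the gas phase on the endo methyl-bearing carbon at oxygen path.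

Now we turn to the two sides of each reaction. In rising order of the reaction energy in electronic energy between the separate, relaxed molecules of the two sides at ωB97M-V/def2-TZVP//B3LYP-D3(BJ)/def2-SVP in the gas phase: the exo methyl-bearing carbon at oxygen path, -35.4 kcal/mol, and the endo methyl-bearing carbon at carbon path, -34.8 kcal/mol, about the same; the endo methyl-bearing carbon at oxygen path, -33.7 kcal/mol, and the exo methyl-bearing carbon at carbon path, -33.1 kcal/mol, about the same.

Does the reaction energy go along with the barrier here?

Among the four paths, in every pair that differs in both, the lower barrier in electronic energy above the separated molecules at ωB97M-V/def2-TZVP//B3LYP-D3(BJ)/def2-SVP in the gas phase goes with the lower reaction energy between the separate, relaxed molecules of the two sides; in two further pairs the barrier differs though the reaction energy does not.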